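Question: which bonds change in the step `N/[N:4]=[C:9](N)\[CH:7]=[CH:3]\N>>N[N:4]1[C:9](N)=[CH:7][C@H:3]1N`, and how high is the barrier at its saddle point?

The ring of atoms in which the bonds change holds four atoms at the saddle point: N4, C9, C7 and C3. This step is classed by the bonds that change in it: a carbon-nitrogen bond forms, a carbon-carbon single bond becomes a double bond, a carbon-carbon double bond becomes a single bond and a carbon-nitrogen double bond becomes a single bond; the other members are steps that start from one molecule, taken from a public data set and computed anew, that share this pattern. The class takes in which changing bonds share an atom and leaves out all else in a structure; in size the members go up to 9 non-hydrogen atoms.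

The reactant is an open chain with no ring in it. Its four reacting atoms are linked in the order N4, C9, C7, C3, with a double bond between N4 and C9, a single bond between C9 and C7, and a double bond between C7 and C3. Three amino groups stand on this chain: one on N4, which gives a nitrogen-nitrogen single bond, one on C9 and one on C3. C7 and C3 each carry one hydrogen, and C9 carries none. N4 and C3 are the two ends of the chain. C3-N4 forms and closes a ring. C7-C3 drops to a single bond, C9-C7 rises to a double bond, and C9-N4 drops to a single bond. In the product, N4 bears three single bonds: to its amino group, to C9 and to C3. C3 is now a stereocentre as drawn, with single bonds to its hydrogen, its amino group, C7 and N4.

In this class one molecule passes through the saddle point; its barriers here are measured from the minimum at the reactant end of the path, at B3LYP-D3(BJ)/def2-SVP, gas phase, on that level's own geometries and harmonic frequencies. At absolute zero the vibrations still hold energy, the zero-point energy; its change up to the saddle point corrects the electronic barrier. This step has an electronic barrier of 50.3 kcal/mol; with zero-point energy it stands at 48.7 kcal/mol: a correction of -1.6 kcal/mol. Counted over 212 of the class's steps, the correction has a median of -1.3 kcal/mol; the middle four fifths reach from -2.0 kcal/mol to -0.8 kcal/mol; the step told here lies inside that range. With only the electronic barrier of a further step in hand: take off 1.3 kcal/mol, keep 0.7 kcal/mol as margin; at least four of five counted steps lay inside. On this step the rule predicts 49.0 kcal/mol, the calculation finds 48.7 kcal/mol, 0.3 kcal/mol away, inside the margin.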